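Which bonds have to be made and which broken in `O=C(C(F)(F)F)/[CH:6]=[CH:4]/[CH:9]=[CH:1]\[CH:8]=[C:2]=[O:3]>>O=C(C(F)(F)F)[C@H:6]1[C:2](=[O:3])[CH:8]=[CH:1][CH:9]=[CH:4]1`?

C2-C6 has to be made as the one new bond, while C2-C8, C1-C9 and C4-C6 each drops to a single bond, and C8-C1 and C9-C4 each rises to a double bond. The step drawn here, read from left to right, is a six-electron ring closure of a dienylketene to a cyclohexa-2,4-dienone.

On the left stands an open chain whose carbons run C6, C4, C9, C1, C8, C2. One end of it is the ketene unit: C8 is double-bonded to C2, and C2 is double-bonded to O3. At the other end stands C6, a double-bond carbon that bears one hydrogen and the trifluoroacetyl group. C1-C9 is drawn cis, with C4 and C8 on the same side of it, and C4-C6 is drawn trans. No bond breaks outright: each of the three bonds named above remains as a single bond on the right.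

On the right stands a cyclic ketone, and the two chain ends are now joined in its ring. C2 is the ring carbonyl carbon, bound to O3, C8 and C6. C6 now has four singly bonded partners: its hydrogen, the carbonyl carbon of the trifluoroacetyl group, C4 and C2. It is drawn as a stereocentre.

Each reaction energy is taken between the minima at the two ends of the path; electronic energies in the gas phase are used throughout; only the level of the energy changes: the geometries are those of B3LYP-D3(BJ)/def2-SVP. At M06-2X/def2-TZVP this step's reaction energy is -20.1 kcal/mol; at ωB97M-V/def2-TZVP it is -23.0 kcal/mol; that is a shift of -2.9 kcal/mol. In this class, with 67 steps counted, the same change of level shifts the reaction energy by -2.0 kcal/mol in the median, by -2.4 kcal/mol to -1.8 kcal/mol in eight of ten; this step is among those counted and lies under that span. On a further step of the class, the class's rule gives its reaction energy at ωB97M-V/def2-TZVP as the one at M06-2X/def2-TZVP less 2.0 kcal/mol, usually to within 0.4 kcal/mol, as far as that span reaches from the median; the margin is on the shift between the two levels alone, not on how accurate either level is. For this step the rule yields -20.1 kcal/mol less 2.0 kcal/mol, that is -22.1 kcal/mol, against -23.0 kcal/mol at ωB97M-V/def2-TZVP; 0.9 kcal/mol apart, outside the margin.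

How often such an estimate holds was counted on some computed cases of the class; for further cases it may hold less often.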